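A: Start from the drawing, `CC(C)O[C:7]#[C:2][CH2:3][O:4][CH:6]=[CH2:5]`. C7 is one end of a triple bond to C2 and carries an isopropoxy group. C2 is attached to the methylene C3, C3 to the ether oxygen O4, and O4 to the vinyl unit made of C6 and the terminal C5.

B: Six atoms in a chain, then. What closes it?

A: C5-C7 forms and O4-C3 breaks, through a ring of six reacting atoms. C6-O4 rises to a double bond and C5-C6 drops to a single bond, which leaves an aldehyde. C3-C2 rises to a double bond next to what remains between C2 and C7, where the triple bond drops to a double bond. The outcome is the allene `[CH2:3]=[C:2]=[C:7]([CH2:5][CH:6]=[O:4])OC(C)C`, with the isopropoxy group still on C7.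

B: What would one say about the height of the barrier from the structures alone?

A: The forecaster reasoned that the isopropoxy group acts as a donor on the carbon receiving the new bond. It expected this to ease the shift compared with an unsubstituted ether of this kind. The forecaster thought that making a cumulated system would cost something against an ordinary alkene.

B: And the reaction energy?

A: The forecaster argued that exchanging the ether bond and the enol double bond for a carbon-carbon bond and a carbonyl should release energy. It reasoned that the alkoxy alkyne starts out rich in energy, and that the allene would take some of the release back.

B: Fix the convention before any value.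

A: Agreed: what follows is electronic energy at ωB97M-V/def2-TZVP on geometries from B3LYP-D3(BJ)/def2-SVP in the gas phase wherever nothing else is named, with each barrier counted from the reactant at its lowest located minimum. The saddle point then stands at a barrier of 29.5 kcal/mol in electronic energy above the reactant at its lowest located minimum at ωB97M-V/def2-TZVP//B3LYP-D3(BJ)/def2-SVP in the gas phase.

B: How does that sit with the estimate?

A: On the barrier, the blind forecast of 29.0 kcal/mol for the barrier in electronic energy above the reactant at its lowest located minimum at ωB97M-V/def2-TZVP//B3LYP-D3(BJ)/def2-SVP in the gas phase came out 0.5 kcal/mol too low, which counts as a hit.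

B: Is there another starting point for the count?

A: Yes, the path itself ends in a minimum of its own, and from there the calculation finds a barrier of 28.4 kcal/mol in electronic energy above the minimum at the reactant end of the path at ωB97M-V/def2-TZVP//B3LYP-D3(BJ)/def2-SVP in the gas phase.

B: Same geometries, other levels?

A: On the geometries optimised at B3LYP-D3(BJ)/def2-SVP, the saddle point's and those of the minima on both sides, the barrier in electronic energy above the reactant at its lowest located minimum in the gas phase comes to 25.5 kcal/mol at B3LYP-D3(BJ)/def2-SVP, 24.3 kcal/mol at B3LYP-D3(BJ)/def2-TZVP, 31.4 kcal/mol at M06-2X/def2-TZVP, 30.2 kcal/mol at ωB97X-D/def2-TZVP and 29.5 kcal/mol at ωB97M-V/def2-TZVP.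

B: And the balance between the two sides?

A: The blind forecast of -17.0 kcal/mol for the reaction energy in electronic energy between the separate, relaxed molecules of the two sides at ωB97M-V/def2-TZVP//B3LYP-D3(BJ)/def2-SVP in the gas phase came out 10.2 kcal/mol too high.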